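`CC[N:4]=[N+:6]=[N-:7].C/[CH:9]=[CH:5]\[N+](=O)[O-]>>CC[N:4]1[N:6]=[N:7][C@H:5]([N+](=O)[O-])[C@@H:9]1C`

`COC[N:4]=[N+:6]=[N-:7].C/[CH:9]=[CH:5]\[N+](=O)[O-]>>COC[N:4]1[N:6]=[N:7][C@H:5]([N+](=O)[O-])[C@@H:9]1C`

Taken from left to right as drawn, the one reaction is a 1,3-dipolar cycloaddition of an azide to an alkene and so is the other.

Same in both members: the alkene partner, with its double bond between C9 and C5, a methyl group on C9 and a nitro group on C5, and the azide chain N4, N6, N7. Left-hand side of the ethyl member: two separate molecules, the azide with an ethyl group on N4, and the alkene. Left-hand side of the methoxymethyl member: the same alkene, and the azide with a methoxymethyl group on N4. Right-hand side of each: one molecule, a five-membered ring of N4, N6, N7, C5 and C9.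

Bond changes, the same for both: N4-C9 forms and N7-C5 forms, and these two close the ring. C9-C5 drops to a single bond, and so does N4-N6. N6 and N7 carry formal charges on the left-hand side and none on the right-hand side.

The changed group sits directly on N4, an atom whose bonds change, on each side: on the end of the azide chain at left, on a ring nitrogen at right. In each member a methylene carbon is the atom attached to N4. The next atom along is a methyl carbon in the ethyl member and, in the methoxymethyl member, an oxygen that carries a methyl group.

Lower means further towards the negative; at 1.0 kcal/mol or less apart, two reaction energies are too close to call; both reaction energies are defined alike: the difference between the separate, relaxed molecules of the two sides, with the left-hand side subtracted; the four reaction energies are computed at B3LYP-D3(BJ)/def2-SVP for the gas phase; structures are not part of the comparison: reactants and products are those of B3LYP-D3(BJ)/def2-SVP, and so are the harmonic frequencies; each free energy is that of ideal gases at 1 atm and 298.15 K; a product that is one molecule has less free motion than the two reactants had, and only the free energy counts that loss of entropy.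

In electronic energy, -27.1 kcal/mol is computed as the reaction energy of the ethyl member, -29.3 kcal/mol as that of the methoxymethyl member; the difference comes to 2.2 kcal/mol, and the lower value belongs to the methoxymethyl member.

The ethyl member's reaction energy in free energy amounts to -9.2 kcal/mol, the methoxymethyl member's to -10.6 kcal/mol: the methoxymethyl member is lower in reaction energy by 1.4 kcal/mol.

The difference, the methoxymethyl member's reaction energy less the ethyl member's, is what a formal exchange would cost or give: the methoxymethyl member's reaction forwards together with the ethyl member's backwards.

From electronic energy to free energy, +17.9 kcal/mol is the shift of the ethyl member's reaction energy and +18.7 kcal/mol that of the methoxymethyl member's; that takes the difference from -2.2 kcal/mol to -1.4 kcal/mol: a change of 0.8 kcal/mol.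

In this class, where 490 pairs of 505 reactions are counted, one reaction energy shifts by 17.6 kcal/mol and a pair's difference by 0.4 kcal/mol (median sizes); in eight pairs out of ten the difference changes by 0.7 kcal/mol at most; a lower member can be named in electronic energy in 350 pairs: in free energy the same member is lower in 320, the other in 1, and the call is too close in 29; that count includes this pair.

Given a further pair from this class, the difference in electronic energy serves as the estimate in free energy, to within 0.7 kcal/mol eight times out of ten; in 320 of the 350 ranked pairs the lower member stays the same; one reaction energy alone shifts by 17.6 kcal/mol in the median, at least double the 0.4 kcal/mol of a difference; the accuracy of the harmonic treatment is not what these counts test.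

This pair: a change of 0.8 kcal/mol in the difference, outside the 0.7 kcal/mol that covers eight pairs in ten; in electronic energy as in free energy, the lower reaction energy belongs to the methoxymethyl member.

How often such an estimate holds was counted on some computed cases of the class; for further cases it may hold less often.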